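What could the forecaster see? It had the drawn structures, the bonds that change, the level and the medium, and it had no computed energy, length or bond order. The step as drawn is `COC(=O)[N:6]=[N+:2]=[N-:4].O=C1C=CC(=O)N1C[CH:7]=[CH2:1]>>COC(=O)[N:6]1[N:2]=[N:4][CH2:1][C@H:7]1CN1C(=O)C=CC1=O`. As drawn, from left to right, this step is a 1,3-dipolar cycloaddition of an azide to an alkene. Partner A is `COC(=O)[N:6]=[N+:2]=[N-:4]`, which bears N2, N4 and N6, and partner B is `[CH2:1]=[CH:7]CN1C(=O)C=CC1=O`, which bears C1 and C7.

Start with what the drawing settles. In partner A, N2 stands between N6 and N4, and N6 carries the ester group. In partner B, C7 and C1 are joined by the double bond, C1 is a methylene end, and C7 carries a methylene that leads to the nitrogen of a five-membered ring with two carbonyl groups. N6-C7 and N4-C1 form, and N6, N2, N4, C1 and C7 close into a five-membered ring. N6-N2 drops to a single bond, and C7-C1 drops to a single bond. The drawing stops there. Three things remain to be known: how high the barrier is, how long the two new bonds are at the transition state, and where on the path that point lies.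

The forecaster reasoned that the ester group on N6 withdrew density from the azide and lowered its vacant orbital. It reasoned that the main interaction would send density from the alkene pi bond into that orbital. The forecaster judged that the five-membered ring behind the methylene would be a bystander. The forecaster expected the largest donor coefficient on C1 and the more exposed electrophilic end at N4. It thought that the substituents on C7 and N6 would hinder N6-C7. The forecaster concluded that N4-C1 would be clearly more advanced than N6-C7 at the transition state, and it guessed a length for each, with N6-C7 clearly the longer. For the height, the forecaster reasoned that the azide had to bend and the alkene had to give up its pi bond. It judged that the ester group would ease this somewhat, and it judged that the unactivated, monosubstituted alkene would offer no such help. The forecaster guessed a barrier from these two thoughts. The forecaster expected a central transition state because both bonds would still be long and the reaction only moderately exothermic.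

A drawing can test none of this, and each guess has to wait for its number. The height comes first, and a height needs a stated footing. Unless something else is named, barriers are counted from the separated molecules and given in electronic energy, in the gas phase, at ωB97M-V/def2-TZVP//B3LYP-D3(BJ)/def2-SVP. What goes into the climb? The 23.8 kcal/mol of electronic energy to distort partner A, the 8.0 kcal/mol of electronic energy to distort partner B and the electronic interaction energy of -22.7 kcal/mol between them add up to the barrier of 9.1 kcal/mol in electronic energy above the separated molecules at B3LYP-D3(BJ)/def2-SVP in the gas phase. The height itself comes out as a 16.8 kcal/mol barrier at ωB97M-V/def2-TZVP//B3LYP-D3(BJ)/def2-SVP in the gas phase, in electronic energy, above the separated molecules. The blind forecast of 19.0 kcal/mol for the barrier in electronic energy above the separated molecules at ωB97M-V/def2-TZVP//B3LYP-D3(BJ)/def2-SVP in the gas phase was 2.2 kcal/mol too high. The step as a whole comes with a reaction energy of -34.3 kcal/mol at ωB97M-V/def2-TZVP//B3LYP-D3(BJ)/def2-SVP in the gas phase, in electronic energy, between the separate, relaxed molecules of the two sides.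

Does anything stand between the two ends of the path? The path has a single stage. What, then, are the lengths at the saddle point? The optimised structure has N6-C7 at 2.20 Å at the transition state. The forecast of 2.40 Å for N6-C7 was 0.20 Å too long. The same structure has N4-C1 at 2.10 Å. The forecast of 2.12 Å for N4-C1 was 0.02 Å too long, which counts as a hit. A length needs a scale, and the ring supplies one: N6-C7 at 1.47 Å at the product end of the path and N4-C1 at 1.48 Å.

How much bond is there at the saddle point? For this question, by bond order is meant the Wiberg bond order in the IAO basis, at B3LYP-D3(BJ)/def2-SVP. The new bonds stand at N6-C7 with a bond order of 0.29 at the transition state and N4-C1 with a bond order of 0.39. The bonds that the partners bring along stand at N6-N2 with a bond order of 1.35, C7-C1 with a bond order of 1.55 and N2-N4 with a bond order of 2.13.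

Where on the path does all this put the saddle point? The structure has a synchronicity of 0.88 at the transition state. N6-C7 has made 30% of its change in bond order at the transition state, and N4-C1 has made 39% of its change in bond order. On average the two forming bonds stand at 34% of their change in bond order. The blind forecast that the transition state would be central does not hold: the transition state is early.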